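In `CCC[S:8][O:1][CH2:9][C:7]#[C:5]C(F)(F)F>>CCC[S@@:8](=[O:1])[C:5](C(F)(F)F)=[C:7]=[CH2:9]`, a propyl group sits on S8 and a trifluoromethyl group on C5, while C9 is a methylene carbon bearing two hydrogens. The step drawn here, read from left to right, is a [2,3]-sigmatropic rearrangement of a propargylic sulfenate to an allenyl sulfoxide.

What does the left side hold? It is one open chain with no ring in it. S8 is bonded to the propyl group and to O1, O1 is bonded to C9, and C9 is bonded to C7. C7 and C5 share a triple bond, and C5 carries the trifluoromethyl group at the other end of the chain. No atom is drawn with a formal charge.

Which bonds are made and lost? One bond forms and one breaks. The new bond is C5-S8, which joins the sulfur to the carbon bearing the trifluoromethyl group. The bond that breaks is C9-O1, the link between the oxygen and the methylene carbon.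

Which bonds change their order? There are three. C7-C9 rises to a double bond, O1-S8 rises to a double bond, and C5-C7 drops from a triple to a double bond.

Which atoms take part? S8, O1, C9, C7 and C5 are the reacting atoms, and at the transition state they form a ring of five atoms.

What is new on the right? C5, C7 and C9 now stand in a row joined by two double bonds, and C9 is a methylene end. C5 bears the trifluoromethyl group and the sulfur. S8 bears the propyl group, C5 and a doubly bonded O1, and it is drawn with a defined configuration.

B3LYP-D3(BJ)/def2-SVP, gas phase, for energies, geometries and harmonic frequencies alike; in this class one molecule passes through the saddle point, and both barriers count from the reactant at its lowest located minimum. Added here is the change in zero-point energy, the energy that a molecule's vibrations keep even at absolute zero. This reaction's barrier: 18.2 kcal/mol in electronic energy, 16.9 kcal/mol with zero-point energy; the correction is -1.3 kcal/mol. 66 reactions of the class are counted: their median correction is -1.5 kcal/mol, and four of five run from -1.8 kcal/mol to -1.3 kcal/mol. A margin of 0.3 kcal/mol around the electronic barrier less 1.5 kcal/mol took in at least four in five of these reactions: keep it for a further reaction. For this reaction the median correction gives 16.7 kcal/mol, the computed barrier 16.9 kcal/mol: a gap of 0.2 kcal/mol, inside the margin.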